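I read the drawing before I think about anything else. The cyclobutyl member runs `C[C:3](=[O:4])[N:8](C)[SiH2:9]C1CCC1>>C/[C:3]([O:4][SiH2:9]C1CCC1)=[N:8]\C`. N8 carries a methyl group and is bonded to C3 and Si9. C3 carries a second methyl group and O4. Si9 carries two hydrogens and the ring.

The drawing gives me the step. Si9-O4 forms. Si9-N8 breaks. N8-C3 rises to a double bond. C3-O4 drops to a single bond. So silicon travels from nitrogen to oxygen, and the carbonyl becomes an imine.

The other member is `C[C:3](=[O:4])[N:8](C)[SiH2:9]C1CCCC1`. One thing differs: a cyclopentyl ring stands where the cyclobutyl ring stood. That ring sits directly on Si9, an atom that gains one bond and loses one.

What would that change do? The forecaster reasoned that the ring would take no direct electronic part in the shift. It expected the cyclobutyl ring to donate marginally less to silicon, and that this would help the transition state very slightly. The forecaster thought the cyclopentyl ring would feel the tight transition state a trace more. Both effects should point toward the cyclobutyl member and should stay small. The forecaster concluded that the two barriers would be effectively the same, with the cyclobutyl member nominally lower.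

What follows is electronic energy at ωB97M-V/def2-TZVP on geometries from B3LYP-D3(BJ)/def2-SVP in the gas phase, with each barrier counted from the minimum at the reactant end of the path, wherever nothing else is named. The blind forecast that the two barriers would come out about the same does not hold: the barrier in electronic energy above the minimum at the reactant end of the path at ωB97M-V/def2-TZVP//B3LYP-D3(BJ)/def2-SVP in the gas phase for the cyclopentyl member, 13.2 kcal/mol, is higher than that for the cyclobutyl member, 11.5 kcal/mol. The size of the gap comes next: the blind forecast of 0.3 kcal/mol for the gap between the two barriers in electronic energy above the minimum at the reactant end of the path at ωB97M-V/def2-TZVP//B3LYP-D3(BJ)/def2-SVP in the gas phase came out 1.4 kcal/mol too small. Stated from one member to the other, the barrier in electronic energy above the minimum at the reactant end of the path at ωB97M-V/def2-TZVP//B3LYP-D3(BJ)/def2-SVP in the gas phase of the cyclobutyl member lies 1.7 kcal/mol below that of the cyclopentyl member.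

Now I go to the saddle points. The ring stands on Si9. The two bonds to ask about are Si9-N8 and Si9-O4, and then the charges on the atoms they join. By bond order is meant the Wiberg bond order in the IAO basis, by charge the IAO charge, at B3LYP-D3(BJ)/def2-SVP. I put the two structures side by side: the two members are about the same in the mean share of their change in bond order that the two forming and breaking bonds have made, the charge on Si9, the charge on N8, the charge on O4 and the synchronicity, all at the transition state. Where on the path does each saddle point sit? The transition state is central in both members.

Where does each member end up? The reaction energy in electronic energy between the minima at the two ends of the path at ωB97M-V/def2-TZVP//B3LYP-D3(BJ)/def2-SVP in the gas phase for the cyclopentyl member, 4.8 kcal/mol, is higher than that for the cyclobutyl member, 3.2 kcal/mol.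

One last look at the barriers. The cyclobutyl member has a 13.5 kcal/mol barrier in electronic energy above the minimum at the reactant end of the path at B3LYP-D3(BJ)/def2-SVP in the gas phase for the cyclobutyl member. Beside it stands a 15.4 kcal/mol barrier in electronic energy above the minimum at the reactant end of the path at B3LYP-D3(BJ)/def2-SVP in the gas phase for the cyclopentyl member.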